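`c1ccc(O/[CH:9]=[CH:5]/[CH2:3][O:1][C:8]#[N:7])cc1`

Question: which bonds change in this step, and how does its barrier stand among the barriers of its class?

A phenoxy group sits on C9 and the cyanate group, bound through O1, sits on C3 of the reactant `[N:7]#[C:8][O:1][CH2:3]/[CH:5]=[CH:9]/Oc1ccccc1`; the product is `C=C[C@@H](N=C=O)Oc1ccccc1`. The step drawn here, read from left to right, is a [3,3]-sigmatropic rearrangement of an allylic cyanate or thiocyanate to an isocyanate or isothiocyanate.

In the reactant, C9 carries one hydrogen and is double-bonded to C5, which carries one hydrogen and joins C3. C3 is a methylene carbon bound to O1, O1 is singly bonded to C8, and C8 is triple-bonded to the terminal nitrogen N7. The new bond N7-C9 forms at the carbon bearing the phenoxy oxygen, and O1-C3 breaks. C5-C9 drops to a single bond and C3-C5 rises to a double bond, and in the product C3 is the methylene end of the vinyl group on C9. C8-O1 rises to a double bond and N7-C8 drops from triple to double, giving the isocyanate group on C9. In the product C9 carries hydrogen, the phenoxy oxygen, N7 and C5, and it is drawn as a stereocentre of one configuration. At the saddle point the reacting atoms form a ring of six atoms: O1, C3, C5, C9, N7 and C8.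

Nothing was optimised in a solvent model: the gas-phase geometries are kept, and the energy in such a model is computed on them as they are; each barrier stands above the reactant at its lowest located minimum; one level serves throughout, B3LYP-D3(BJ)/def2-SVP, and the energies are electronic. This step has a barrier of 7.1 kcal/mol in a conductor-like polarizable continuum model of acetonitrile and one of 7.0 kcal/mol in the SMD (solvation model based on density) continuum model of acetonitrile; that makes a shift of -0.1 kcal/mol. Taking the 384 counted steps of the class together, the median shift of the barrier is -0.7 kcal/mol; eight of ten lie between -1.3 kcal/mol and -0.3 kcal/mol; this step belongs to those counted and lies above that span. Where a further step of this class comes in, the barrier in the SMD model of acetonitrile is estimated as the one in the conductor-like model of acetonitrile less 0.7 kcal/mol; that estimate has a margin of 0.6 kcal/mol (so far does the span reach from its median); what the margin covers is the shift's spread among the counted steps, not a model's error; at 0.6 kcal/mol the margin is over half of the median's 0.7 kcal/mol: the rule says which way the barrier shifts rather than how far. This step's barrier by the rule is 7.1 kcal/mol less 0.7 kcal/mol, which is 6.4 kcal/mol, beside 7.0 kcal/mol computed in the SMD model of acetonitrile, a distance of 0.6 kcal/mol, inside the margin; without the 0.7 kcal/mol of the rule the gap is 0.1 kcal/mol, the smaller of the two: here the 0.7 kcal/mol takes the estimate further off; the margin goes by the span's longer side, so a step past the end that lies nearer the median may still be inside it.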